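`CN1C[C:3](=O)[CH:7]1O.C[NH:2]C`

Notes to self, start with the ring: at the transition state the reacting atoms form a ring of four atoms, with N2, C3, C7 and H2 in that order round it, and each of its four sides is a bond that changes. The reaction it belongs to, as drawn: `CN1C[C:3](=O)[CH:7]1O.C[NH:2]C>>CN(C[C:3](=O)[N:2](C)C)[CH2:7]O`.

On the left, `CN1C[C:3](=O)[CH:7]1O` is itself a four-membered ring, made of the ring nitrogen with its methyl group, a methylene carbon, the ketone carbon C3, and C7. C7 carries a hydroxyl group and one hydrogen, and it is bonded to both C3 and the ring nitrogen. The partner `C[NH:2]C` is dimethylamine, and H2 is the hydrogen on its nitrogen, N2. On the right, `CN([CH2:7]O)C[C:3](=O)[N:2](C)C` is open-chain: C3 is now an amide carbon bonded to N2, the methylene carbon still links it to the old ring nitrogen, and C7 bears the hydroxyl group and two hydrogens, one of them the former H2, on that same nitrogen.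

Reading across the arrow: N2-C3 forms, C7-H2 forms, N2-H2 breaks, C7-C3 breaks. C7-C3 is a side of the drawn ring as well, so the drawn ring opens in this step. H2 moves from N2 to C7, and N2 takes the place on C3 that C7 held.

What stays open: how high is the barrier, where on the path does the transition state lie, and how do the changing bonds stand against each other there? And do the two bonds to H2 change together or one after the other?

Unless something else is named, an energy here is an electronic energy at B3LYP-D3(BJ)/def2-SVP in the gas phase, and a barrier is counted from the complex of the two partners. The bond orders are of Wiberg's kind, in the IAO basis and the charges are IAO charges.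

On the path, the atom to look at is C3, which holds both N2-C3 and C7-C3. 49% into the stretch of the path in which the bonds change, the electronic energy at B3LYP-D3(BJ)/def2-SVP in the gas phase stands at 29.1 kcal/mol above the complex of the two partners; C7-H2 is 2.10 Å long (bond order 0.01), N2-C3 is 1.69 Å long (0.62), N2-H2 is 1.02 Å long (0.85), C7-C3 is 2.01 Å long (0.60).

Next, the saddle point: where on the path does it come? The transition state comes at 72% of the stretch of the path in which the bonds change. How high does it stand? The calculation finds a barrier of 39.9 kcal/mol in electronic energy above the complex of the two partners at B3LYP-D3(BJ)/def2-SVP in the gas phase. Right beside it belongs a barrier of 41.7 kcal/mol in electronic energy above the complex of the two partners at ωB97M-V/def2-TZVP//B3LYP-D3(BJ)/def2-SVP in the gas phase. And how does that place it among the bond changes? Judged by how far the bond changes have come, the transition state is central.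

Now the individual bonds at this geometry. Of the two that form, which has come further? At the transition state, N2-C3 is further along than C7-H2. Of the two that break, which one? C7-C3 is further along than N2-H2 at the transition state.

Beyond the saddle point, look at H2 and its two contacts, N2-H2 and C7-H2. 76% into the stretch of the path in which the bonds change, the electronic energy at B3LYP-D3(BJ)/def2-SVP in the gas phase stands at 38.2 kcal/mol above the complex of the two partners; C7-H2 is 1.57 Å long (bond order 0.35), N2-C3 is 1.58 Å long (0.79), N2-H2 is 1.23 Å long (0.45), C7-C3 is 2.30 Å long (0.17).

The point at 76% of that stretch is not the path's end: its energy stands 79.9 kcal/mol above the minimum at the product end of the path. The step as a whole carries a reaction energy of -41.7 kcal/mol in electronic energy between the minima at the two ends of the path at B3LYP-D3(BJ)/def2-SVP in the gas phase.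

Do N2-H2 and C7-H2 change one after the other, or in step? Along the path N2-H2 and C7-H2 change together.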